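`C[c:11]1[n:5][cH:2][cH:6][n:8][n:10]1.CN(C)[CH:3]=[CH2:1]`

Start with what stands on the reacting atoms. In the ring molecule the one substituent is a methyl group on C11, and C11 is bonded to two nitrogens, N5 and N10. What does C6 carry? A hydrogen, with N8 and C2 as its ring neighbours, and C2 also bears a hydrogen and links on to N5. In the alkene the dimethylamino group stands on C3, and C1 is a methylene end.

Here is the reaction as drawn: `C[c:11]1[n:5][cH:2][cH:6][n:8][n:10]1.CN(C)[CH:3]=[CH2:1]>>CN(C)[C@@H:3]1[C@H:6]2[CH:2]=[N:5][C@:11](C)([N:10]=[N:8]2)[CH2:1]1`. The ring of `Cc1nccnn1` has six atoms, three of them nitrogen.

Which bonds must form? Compare the two sides and you see the methylene end C1 attached to C11, so C11-C1 forms. You also see C3 attached to C6, so C6-C3 forms. That makes two new bonds in the same step, and they join the alkene carbons to opposite ends of the ring.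

What does that do to the ring? Look at the neighbours. C11 now has four: the methyl carbon, N5, N10 and C1. C6 also has four: its hydrogen, C2, N8 and C3. The ring bonds at these two atoms have to change, and you can read off how. C11-N10, C11-N5, N8-C6 and C2-C6 each drops to a single bond. N10-N8 rises to a double bond, and N5-C2 rises to a double bond. C1-C3 drops to a single bond as well.

And what is the product? A bicycle, with C11 and C6 as bridgeheads and three two-atom bridges between them: N5-C2, N10-N8 and C1-C3. The methyl group stays on the bridgehead C11, and the dimethylamino group stays on C3, right next to the bridgehead C6.

How high a barrier does this step carry?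

Energies are electronic, at B3LYP-D3(BJ)/def2-SVP; the barrier is counted from the complex of the two partners; each number in a solvent rests on single points at the gas-phase geometries and is set against the gas phase; 0.5 kcal/mol or less counts as about the same. For this step the calculation finds a barrier of 20.4 kcal/mol in the gas phase. In acetonitrile the conductor-like model lowers the barrier by 4.1 kcal/mol and SMD lowers it by 3.7 kcal/mol. In toluene the conductor-like model lowers the barrier by 2.1 kcal/mol and SMD lowers it by 1.1 kcal/mol. Of the two solvents in the conductor-like model, acetonitrile gives the lower barrier, by 2.0 kcal/mol. By charge is meant the IAO charge. The labelled atoms are C1 and C3 of the alkene and the ring atoms C11, N5, C2, C6, N8 and N10, and at them C11-C1 and C6-C3 form, while C11-N10, C11-N5, N8-C6, C2-C6 and C1-C3 each drops to a single bond and N10-N8 and N5-C2 each rises to a double bond. The labelled atoms bear 0.13 e more charge, whatever its sign, at the transition state than at the reactant end of the path. In every 100 steps computed alike whose labelled atoms bear over 0.10 e more charge, signs aside, at the transition state, acetonitrile in the conductor-like model lowers the barrier in 64, raises it in 16 and leaves it about the same in 20: this step belongs to the 64 with the lower barrier; in SMD acetonitrile lowers this step's barrier.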